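`c1ccc([N+:2](=[CH2:1])[O-:5])cc1.Fc1ccc([C:6]#[CH:7])cc1`

Look at the ring of five reacting atoms, C1, N2, O5, C6 and C7, and keep it in front of you as we go through the reaction: `c1ccc([N+:2](=[CH2:1])[O-:5])cc1.Fc1ccc([C:6]#[CH:7])cc1>>Fc1ccc([C:6]2=[CH:7][CH2:1][N:2](c3ccccc3)[O:5]2)cc1`. As drawn, from left to right, this step is a 1,3-dipolar cycloaddition of a nitrone to an alkyne.

Take the left-hand partner, `[CH2:1]=[N+:2]([O-:5])c1ccccc1`. What do you see? C1 is a methylene end, doubly bonded to N2. N2 carries the phenyl ring and O5, and it bears a formal positive charge, while O5 bears a formal negative charge. C1 and O5 are the two ends of that chain of three atoms. Now the other partner, `[CH:7]#[C:6]c1ccc(F)cc1`. C6 carries the fluorophenyl ring, C7 carries a hydrogen, and the two are joined by a triple bond.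

What must change to reach `Fc1ccc([C:6]2=[CH:7][CH2:1][N:2](c3ccccc3)[O:5]2)cc1`? Count with me. Two bonds form: C1-C7 and O5-C6. These two close the ring, with the phenyl ring still on N2 and the fluorophenyl ring still on C6. C1-N2 drops to a single bond. C7-C6 is a triple bond on the left and a double bond on the right. N2 and O5 carry no formal charge in the drawn product.

Two conventions hold from here on. Unless something else is named, an energy here is an electronic energy at B3LYP-D3(BJ)/def2-SVP in the gas phase and a barrier is counted from the complex of the two partners. The charges are IAO charges and the bond orders are of Wiberg's kind, in the IAO basis.

Watch C1-C7 and O5-C6 here: 1% of the way along the stretch of the path in which the bonds change, the electronic energy at B3LYP-D3(BJ)/def2-SVP in the gas phase lies 5.4 kcal/mol above the complex of the two partners; C1-C7 measures 2.69 Å (bond order 0.06), O5-C6 measures 2.61 Å (0.05).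

Where does the transition state lie? 35% of the stretch of the path in which the bonds change lies before the transition state. And how high does it stand? The calculation gives an 11.4 kcal/mol barrier at B3LYP-D3(BJ)/def2-SVP in the gas phase, in electronic energy, above the complex of the two partners. Beside it stands a 14.5 kcal/mol barrier at ωB97M-V/def2-TZVP//B3LYP-D3(BJ)/def2-SVP in the gas phase, in electronic energy, above the complex of the two partners. How far have the two forming bonds come there? Early or late is judged here by the bond orders: on average the two forming bonds have come 27% of their way at the transition state (early under 40%, late over 60%), which makes it early; the place on the way, in per cent of the stretch, is a second measure.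

Stay with C1-C7 and O5-C6. Do they change together or one after the other? Along the path C1-C7 changes before O5-C6. And where does each reach the midpoint of its change? C1-C7 reaches half of its change at 45% of the stretch of the path in which the bonds change, and O5-C6 reaches half of its change at 62% of that stretch. The path runs in one stage.

Now look at C1-C7 and O5-C6 once more: 96% of the way along the stretch of the path in which the bonds change, the electronic energy at B3LYP-D3(BJ)/def2-SVP in the gas phase lies 34.4 kcal/mol below the complex of the two partners; C1-C7 measures 1.54 Å (bond order 0.99), O5-C6 measures 1.51 Å (0.91). The point at 96% of that stretch is not the path's end: its energy stands 13.5 kcal/mol above the minimum at the product end of the path. The step comes out with a -47.9 kcal/mol reaction energy at B3LYP-D3(BJ)/def2-SVP in the gas phase, in electronic energy, between the minima at the two ends of the path.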